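`[CH:1]#[N+:6][CH2-:8].CO/[CH:5]=[CH:4]/C`

Take the labelled atoms C1, C4, C5 and C8 in `[CH:1]#[N+:6][CH2-:8].CO/[CH:5]=[CH:4]/C>>CO[C@H:5]1[CH2:8][N:6]=[CH:1][C@@H:4]1C`: which bonds have to be made among them, and which have to be broken?

As drawn, from left to right, this step is a 1,3-dipolar cycloaddition of a nitrile ylide to an alkene.

What does each molecule bring? The ylide `[CH:1]#[N+:6][CH2-:8]` is a chain of three heavy atoms. C1 carries one hydrogen and is joined to N6 by a triple bond. N6 carries the formal positive charge and is joined by a single bond to C8, a methylene end with the formal negative charge. The alkene `CO/[CH:5]=[CH:4]/C` has its double bond between C4 and C5. C4 carries one hydrogen and a methyl group; C5 carries one hydrogen and a methoxy group, attached through its oxygen. As drawn, the methyl and methoxy groups stand trans across the double bond.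

Which atoms are joined? The two ends of the ylide each take one carbon of the alkene, and N6 in the middle takes none. C1-C4 forms, linking the ylide's hydrogen-bearing end to the methyl-bearing carbon. C8-C5 forms, linking the methylene end to the methoxy-bearing carbon. These are the two new bonds.

What is lost? C4-C5 drops to a single bond. Every pair of atoms bonded in the reactants stays bonded, so nothing has to be cut outright.

What is new in the product? `CO[C@H:5]1[CH2:8][N:6]=[CH:1][C@@H:4]1C` is a neutral five-membered ring of C1, C4, C5, C8 and N6, with no formal charge left on N6 or C8. C1 keeps its hydrogen and now has a double bond to N6, while C4 and C5 are stereocentres as drawn.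

Counted from the separated molecules; in this class two molecules meet at the saddle point; all at B3LYP-D3(BJ)/def2-SVP in the gas phase, the geometries and harmonic frequencies too.

The energy that vibrations keep at absolute zero, the zero-point energy, differs between starting point and saddle point: that difference is added.

In electronic energy 10.6 kcal/mol, with zero-point energy 11.7 kcal/mol: this reaction's correction comes to +1.1 kcal/mol.

104 reactions counted for the class: a median correction of +1.4 kcal/mol, four in five between +1.0 kcal/mol and +1.6 kcal/mol.

Among these reactions a correction of +1.4 kcal/mol brought the electronic barrier to the one with zero-point energy, within a margin of 0.4 kcal/mol, in at least four cases in five.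

Here: 10.6 kcal/mol plus 1.4 kcal/mol makes 12.0 kcal/mol, against 11.7 kcal/mol computed: 0.3 kcal/mol apart, inside the margin.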